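A: How high is the barrier of this step, and how far does the number differ from one level to the next?

B: Look at the drawing first: `C[C@H](c1ccccc1F)[CH:6]=[O+:5][BH-:7](C)C>>C[C@H](c1ccccc1F)[CH2:6][O:5][B:7](C)C`. On the left, B7 carries two methyl groups and H7, and it is bonded to O5. O5 is joined to C6 by a double bond, and the formal charges stand on this pair: plus on O5, minus on B7. C6 bears one hydrogen of its own and is bonded to a stereocentre, which holds a methyl group and a phenyl ring with a fluorine ortho to the point of attachment. On the right, the former H7 stands on C6, O5 has single bonds to C6 and B7, and the formal charges are gone. So H7-C6 forms, B7-H7 breaks, and C6-O5 drops to a single bond.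

As drawn, from left to right, this step is a hydride shift from boron to carbon in the Lewis adduct of a borane and a carbonyl compound.

The saddle point and the minima on both sides were optimised at B3LYP-D3(BJ)/def2-SVP, and every other level here is a single point on those geometries. How high is the barrier? What reaction energy comes with it? What do the other levels give for each?

What follows is electronic energy at B3LYP-D3(BJ)/def2-SVP in the gas phase wherever nothing else is named, with each barrier counted from the reactant at its lowest located minimum. The step has a barrier in electronic energy above the reactant at its lowest located minimum at B3LYP-D3(BJ)/def2-SVP in the gas phase that comes to 11.9 kcal/mol. Across the whole step the calculation finds a -48.1 kcal/mol reaction energy in electronic energy between the separate, relaxed molecules of the two sides at B3LYP-D3(BJ)/def2-SVP in the gas phase.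

Now take the other levels in turn. The first single points put the step at a barrier in electronic energy above the reactant at its lowest located minimum at ωB97X-D/def2-SVP//B3LYP-D3(BJ)/def2-SVP in the gas phase that comes to 12.5 kcal/mol. The step also carries a -49.7 kcal/mol reaction energy in electronic energy between the separate, relaxed molecules of the two sides at ωB97X-D/def2-SVP//B3LYP-D3(BJ)/def2-SVP in the gas phase. Set against B3LYP-D3(BJ)/def2-SVP, ωB97X-D/def2-SVP//B3LYP-D3(BJ)/def2-SVP moves the barrier, counted from the reactant at its lowest located minimum, by 0.6 kcal/mol, which counts as about the same, both in electronic energy in the gas phase.

Next, the step shows a barrier in electronic energy above the reactant at its lowest located minimum at M06-2X/def2-TZVP//B3LYP-D3(BJ)/def2-SVP in the gas phase that comes to 11.2 kcal/mol. With it comes a -49.9 kcal/mol reaction energy in electronic energy between the separate, relaxed molecules of the two sides at M06-2X/def2-TZVP//B3LYP-D3(BJ)/def2-SVP in the gas phase. Set against B3LYP-D3(BJ)/def2-SVP, M06-2X/def2-TZVP//B3LYP-D3(BJ)/def2-SVP moves the barrier, counted from the reactant at its lowest located minimum, by 0.7 kcal/mol, which counts as about the same, both in electronic energy in the gas phase.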